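Start with what sits on and next to the reacting atoms in `C/[N:9]=[N+:6](/[NH-:4])[CH:2]=O>>C/[N:9]=[N:6]/[NH:4][CH:2]=O`: the formyl group stands on N6, and N4, its neighbour, carries one hydrogen. A class here gathers steps in which the same bonds change; in this step a carbon-nitrogen bond forms and a carbon-nitrogen bond breaks; its fellow members are steps that start from one molecule, from two public data sets, recomputed here. The class takes in which changing bonds share an atom and leaves out all else in a structure; in size the members go up to 9 non-hydrogen atoms.

What is the reactant, then? It is a chain of three nitrogen atoms, N9, N6 and N4, with a methyl group on the end atom N9. A double bond joins N9 to N6 as drawn. You can read two formal charges off this molecule: a plus on N6 and a minus on N4. N6 has three neighbours, namely N9, N4 and the formyl carbon C2. C2 bears one hydrogen and a doubly bonded oxygen.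

Which bonds have to change? Look at C2. The C2-N6 bond breaks and the N4-C2 bond forms, in the same step. C2 is the atom that these two bonds share, and the oxygen and hydrogen on it stay with it.

What is new in the product? N4 now bears the formyl group beside its hydrogen, and N6 now has two neighbours, N4 and N9. Both formal charges are gone from the drawing. You are looking at a neutral molecule, with the methyl group on N9 at one end of the nitrogen chain and the formyl group on N4 at the other.

In this class one molecule passes through the saddle point; level, geometries and harmonic frequencies: B3LYP-D3(BJ)/def2-SVP; an ideal gas, 298.15 K, 1 atm; barriers count from the minimum at the reactant end of the path. Zero-point energy, thermal enthalpy and entropy all change on the way up; the first two changes, and minus the temperature times the third, make the electronic barrier a free energy of activation. This step's barrier is 18.8 kcal/mol in electronic energy and 17.8 kcal/mol in free energy: a correction of -1.0 kcal/mol. Four in five of 49 counted steps of the class show a correction from -3.2 kcal/mol to -1.0 kcal/mol, median -1.8 kcal/mol; this step's correction lies at the upper end of that range. An estimate for a further step of the class: its electronic barrier with 1.8 kcal/mol taken off, give or take 1.4 kcal/mol; at least four counted steps in five bear that out. Applied here the rule yields 17.0 kcal/mol, the calculation 17.8 kcal/mol; that leaves 0.8 kcal/mol, which is inside the margin.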